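`[CH:9]#[N+:3][NH-:4].COC(OC)[CH:5]=[C:6](C)C>>COC(OC)[C@H:5]1[NH:4][N:3]=[CH:9][C:6]1(C)C`

`[CH:9]#[N+:3][NH-:4].C[C:6](C)=[CH:5]C1CCCC1>>C[C:6]1(C)[CH:9]=[N:3][NH:4][C@@H:5]1C1CCCC1`

Each of the two reactions drawn here, read from left to right, is a 1,3-dipolar cycloaddition of a nitrile imine to an alkene.

The one change between the two drawings is the group on C5. The dimethoxymethyl member has a carbon there bearing two methoxy groups and one hydrogen, and the cyclopentyl member has a saturated ring of five carbons, attached through one ring carbon. C5 is an alkene carbon that gains a bond in the reaction, which puts the changed group directly on a reacting atom. Everything else is identical.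

The nitrile imine is the same small molecule in both: C9 carries one hydrogen and is triply bonded to N3, which has the formal plus charge, while N4 has the formal minus charge and one hydrogen. In the alkene, C6 carries two methyl groups, and C5 carries one hydrogen beside the changed group.

Two bonds form in both members: C9-C6 and N4-C5. No bond breaks. C6-C5 drops to a single bond, and C9-N3 is drawn as a double bond on the product side. Each product is a ring of five atoms, C5, N4, N3, C9 and C6. N4 keeps its hydrogen, C6 holds both methyl groups, and C5 holds the changed group and is the one stereocentre drawn.

The numbers compared are electronic energies in the gas phase; no lower barrier is named where the two lie within 1.0 kcal/mol; the energies at both levels rest on the geometries optimised at B3LYP-D3(BJ)/def2-SVP; either member's barrier starts from the separated molecules. The dimethoxymethyl member's barrier stands at 14.0 kcal/mol and the cyclopentyl member's at 15.6 kcal/mol at B3LYP/def2-SVP, a gap of 1.6 kcal/mol with the dimethoxymethyl member as the lower. At B3LYP-D3(BJ)/def2-SVP the barrier is 6.3 kcal/mol for the dimethoxymethyl member and 7.4 kcal/mol for the cyclopentyl member; the dimethoxymethyl member's is the lower by 1.1 kcal/mol. The change from B3LYP/def2-SVP to B3LYP-D3(BJ)/def2-SVP moves the dimethoxymethyl member's barrier by -7.7 kcal/mol and the cyclopentyl member's by -8.2 kcal/mol; the cyclopentyl member's barrier less the dimethoxymethyl member's makes a gap of +1.6 kcal/mol before the change and of +1.1 kcal/mol after, a move of 0.5 kcal/mol. Among 51 counted pairs that 66 reactions of the class form, the median size of a barrier's move is 7.3 kcal/mol, that of a gap's move 0.4 kcal/mol; 0.9 kcal/mol or less is the move of eight gaps in ten; where the gap is called at B3LYP/def2-SVP, in 36 pairs, the order holds at B3LYP-D3(BJ)/def2-SVP in 31, turns in none and is too close to call in 5; this pair is one of those counted. Should a further pair of this class come up, what the gap is at B3LYP/def2-SVP serves as the estimate at B3LYP-D3(BJ)/def2-SVP, and eight of ten stay within 0.9 kcal/mol of that; against a gap's 0.4 kcal/mol, a barrier's own median move is 7.3 kcal/mol: twice as much or more; none of these numbers says how accurate either level is. This pair's gap moves by 0.5 kcal/mol, within the allowance of 0.9 kcal/mol; the order of the two holds, with the dimethoxymethyl member the lower at B3LYP/def2-SVP as at B3LYP-D3(BJ)/def2-SVP.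

How often such an estimate holds was counted on some computed cases of the class; for further cases it may hold less often.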